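We begin at the reactant end of the path, before any bond has started to change. Look at the reaction as drawn: `C[C:6](CCC#N)=[O+:2][BH3-:3]>>C[C@@H:6](CCC#N)[O:2][BH2:3]`. As drawn, from left to right, this step is a hydride shift from boron to carbon in the Lewis adduct of a borane and a carbonyl compound.

Take the left-hand structure apart with me, atom by atom. What do you find at its centre? You find the line of atoms C6, O2, B3 and H3. C6 is joined to O2 by a double bond, O2 is joined to B3 by a single bond, and B3 is joined to H3. The drawing also puts formal charges on this line: a plus on O2 and a minus on B3.

What else does B3 carry? Two further hydrogens, unlabelled, and these stay on boron through the step. So B3 has four neighbours on the left: O2, H3 and those two hydrogens.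

And what does C6 carry besides O2? Two carbon groups. One is a methyl group. The other is a methylene group that opens a short chain, which runs on through a second methylene group to the cyano group. The cyano group stands on that second methylene group, and none of its atoms is bonded to a reacting atom. O2 carries nothing beyond C6 and B3.

Now go to the right-hand structure. What has changed there? The former H3 is bonded to C6, and B3 has lost it. H3-C6 is the new bond, and B3-H3 breaks: one bond forms and one breaks, as drawn. C6-O2 drops to a single bond. B3-O2 is drawn as a single bond on both sides.

Count the neighbours again. C6 now has four, all different: the former H3, O2, the methyl group and the chain that ends in the cyano group. The drawing gives this new stereocentre one definite configuration. B3 has three neighbours: O2 and its two remaining hydrogens. The formal charges on O2 and B3 are gone, and the product is drawn neutral at every atom.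

H3-C6 and B3-H3 are the two bonds to follow along the path from one end to the other.

How far a bond has come means the share that it has made of its change in Wiberg bond order between the path's two ends; energies are electronic, at B3LYP-D3(BJ)/def2-SVP, in the gas phase, counted from the minimum at the reactant end of the path. This step's barrier is 15.6 kcal/mol and its reaction energy -33.4 kcal/mol. The saddle point in numbers: H3-C6 2.10 Å (bond order 0.05) and B3-H3 1.24 Å (bond order 0.89). At the saddle point the two forming and breaking bonds have come 5% of their way on the mean; its class, 180 steps computed alike, has a median of 11%, with eight of ten from 4% to 14%: this step lies at the lower edge of that span, within a point of its end. Cut in two at their median reaction energy, -37.6 kcal/mol, these steps part so: the more downhill half has its saddle points at a median of 12%, the other half at 9%: 3 points apart, the more downhill half the further along, but step by step the tie is weak (a correlation of -0.23 between reaction energy and progress; short of -0.50): in this class the two halves do not part clearly; this step is of the less downhill half. Its class beside two others computed alike, in the order of their median reaction energies; each gives that median and the median of how far the bonds have come at the saddle points: this step's class, 180 steps: -37.6 kcal/mol, 11%; a transfer of two hydrogens from an amine borane to a carbonyl group, 151 steps: -16.4 kcal/mol, 38%; a 1,3-dipolar cycloaddition of a diazo compound to a nitrile, 53 steps: -10.0 kcal/mol, 33%. Within 7 points of the median of this step's class: there lie eight of ten or more of its steps, and so much a next step of the class has to allow for.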